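`C[C:9]([CH:2]=[CH2:5])=[CH2:3].c1ccc([CH:4]=[S:6])cc1>>C[C:9]1=[CH:2][CH2:5][S:6][C@H:4](c2ccccc2)[CH2:3]1`

`C[C:9]([CH:2]=[CH2:5])=[CH2:3].C[CH:4]=[S:6]>>C[C:9]1=[CH:2][CH2:5][S:6][C@H:4](C)[CH2:3]1`

The two reactions shown share their class: either one, taken from left to right as drawn, is a hetero-Diels-Alder reaction of a diene with a thiocarbonyl compound.

The phenyl member and the methyl member differ in one group, the one on C4: a phenyl group in the phenyl member, a methyl group in the methyl member. Two molecules stand on the left-hand side of each reaction. One is the diene, with its double bonds C3-C9 and C2-C5 joined through the single bond C9-C2. The other is the thiocarbonyl compound, with its double bond C4-S6. One molecule stands on the right-hand side: a six-membered ring of C3, C9, C2, C5, S6 and C4, with sulfur as its one heteroatom. For both reactions the drawing reads alike. C3-C4 forms and C5-S6 forms, and these two new bonds close the ring. C3-C9, C2-C5 and C4-S6 each drop to a single bond, and C9-C2 rises to a double bond. On the left-hand side the changed group sits on C4, the carbon of the double bond to S6. On the right-hand side it sits on C4 again, now a ring carbon bonded to S6 and C3. Either way it stands directly on an atom whose bonds change, while C9, C2 and C5 lie further off.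

Which member has the lower, that is the more negative, reaction energy is said only for differences above 1.0 kcal/mol; the four reaction energies are electronic energies, computed at B3LYP-D3(BJ)/def2-SVP; either member's reaction energy is a difference between the separate, relaxed molecules of the two sides: right-hand side less left-hand side; reactants and products keep their gas-phase structures, and the solvent model is applied to these in a single-point calculation.

In the gas phase the reaction energy of the phenyl member is -36.1 kcal/mol and that of the methyl member -41.8 kcal/mol; the two differ by 5.7 kcal/mol, with the methyl member the lower.

The phenyl member has a reaction energy of -35.6 kcal/mol in a conductor-like polarizable continuum model of toluene, the methyl member one of -41.0 kcal/mol, so that the methyl member lies 5.4 kcal/mol lower.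

The difference, the methyl member's reaction energy less the phenyl member's, is itself a reaction energy: that of a formal exchange, the methyl member's reaction run forwards and the phenyl member's run backwards.

On going from the gas phase to the conductor-like model of toluene the reaction energy of the phenyl member shifts by +0.5 kcal/mol, the one of the methyl member by +0.8 kcal/mol: the difference goes from -5.7 kcal/mol to -5.4 kcal/mol, a change of 0.3 kcal/mol.

Within the class (32 counted pairs from 54 reactions), signs aside, the median is 0.8 kcal/mol for a reaction energy's shift and 0.1 kcal/mol for a difference's change, and 0.3 kcal/mol bounds the change in eight pairs out of ten; a lower member is named in the gas phase in 26 pairs; in the conductor-like model of toluene that member stays lower in 26, gives way in none, and the call is too close in none; this pair was itself counted for the class.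

On a further pair from this class, take the difference in the conductor-like model of toluene to be its value in the gas phase: within 0.3 kcal/mol of that value eight times out of ten; the lower member stays the lower in 26 of 26 pairs that can be ranked; a difference changes by 0.1 kcal/mol in the median, a reaction energy on its own shifts by 0.8 kcal/mol: at least twice as much; agreement between the two settings is counted; the accuracy of the continuum model is a separate matter.

This pair: a change of 0.3 kcal/mol in the difference, within the 0.3 kcal/mol that covers eight pairs in ten; and the methyl member keeps the lower reaction energy from the gas phase to the conductor-like model of toluene.

How often such an estimate holds was counted on some computed cases of the class; for further cases it may hold less often.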